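Look at the step as drawn: `Brc1ccc([C:9]#[CH:8])cc1.Cl[B:4](Cl)[Cl:1]>>Cl[B:4](Cl)/[C:9](c1ccc(Br)cc1)=[CH:8]\[Cl:1]`. What sits on the reacting atoms? C9 carries a phenyl ring with bromine at its para position, and its neighbour C8, at the end of the alkyne, carries one hydrogen. B4 carries three chlorines, and Cl1 is one of them.

What has changed on the right? Two bonds form and one breaks: C9-B4 is a new bond, C8-Cl1 is a new bond, and B4-Cl1 breaks. C9-C8 is drawn triple on the left and double on the right. So the boron with its two remaining chlorines now stands on C9, while C8 holds Cl1 and its hydrogen. The step drawn here, read from left to right, is a haloboration of an alkyne, boron and the halogen adding to one side over four centres.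

Where was the geometry found? The saddle point and the minima on both sides were optimised at B3LYP-D3(BJ)/def2-SVP, and every other level you meet today is a single point on those geometries. So what do you want to know? How high is the barrier, what is the reaction energy, and how far do these numbers differ from level to level?

Energies are given in electronic energy at B3LYP-D3(BJ)/def2-SVP in the gas phase and a barrier is counted from the separated molecules, unless something else is named.

Start with the level of the geometry. How high is the barrier? The calculation puts the step at a barrier of 16.0 kcal/mol at B3LYP-D3(BJ)/def2-SVP in the gas phase, in electronic energy, above the separated molecules. And the two ends of the step? Between them lies a -17.9 kcal/mol reaction energy at B3LYP-D3(BJ)/def2-SVP in the gas phase, in electronic energy, between the separate, relaxed molecules of the two sides.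

Now the next single point. What do you get for the barrier? The step now shows a barrier of 24.4 kcal/mol at B3LYP/6-31G(d)//B3LYP-D3(BJ)/def2-SVP in the gas phase, in electronic energy, above the separated molecules. For the two ends, you find a -12.0 kcal/mol reaction energy at B3LYP/6-31G(d)//B3LYP-D3(BJ)/def2-SVP in the gas phase, in electronic energy, between the separate, relaxed molecules of the two sides. What is the shift? Set against B3LYP-D3(BJ)/def2-SVP, B3LYP/6-31G(d)//B3LYP-D3(BJ)/def2-SVP raises the barrier, counted from the separated molecules, by 8.4 kcal/mol; both barriers are in electronic energy in the gas phase.

One single point remains. What is the barrier here? You read a barrier of 22.5 kcal/mol at ωB97X-D/def2-TZVP//B3LYP-D3(BJ)/def2-SVP in the gas phase, in electronic energy, above the separated molecules. The two ends of the step are separated by a -15.3 kcal/mol reaction energy at ωB97X-D/def2-TZVP//B3LYP-D3(BJ)/def2-SVP in the gas phase, in electronic energy, between the separate, relaxed molecules of the two sides. And the shift? Set against B3LYP-D3(BJ)/def2-SVP, ωB97X-D/def2-TZVP//B3LYP-D3(BJ)/def2-SVP raises the barrier, counted from the separated molecules, by 6.5 kcal/mol; both barriers are in electronic energy in the gas phase.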